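Student: In `C=CCCC(=C)[N+](=O)[O-]` the product has the same formula as the reactant, so what actually happens along the way, and how high is the hill?

Tutor: Begin with what the drawing shows. Here is the reaction with its atoms labelled: `O=[N+]([O-])[C:7]([CH2:9][CH2:6][CH:1]=[CH2:5])=[CH2:8]>>O=[N+]([O-])[C:7](=[CH2:9])[CH2:8][CH2:5][CH:1]=[CH2:6]`. C7 carries the nitro group and is double-bonded to the methylene end C8. C7 is also joined to the methylene carbon C9, C9 to the methylene carbon C6, and C6 to C1, which is double-bonded to the terminal methylene C5. So the chain C8, C7, C9, C6, C1, C5 has a double bond at each end and a single bond, C6-C9, in the middle. The nitro group sits on C7, next to both C8 and C9; the other end of the chain bears only hydrogens.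

Now compare with the product. C5-C8 forms. C6-C9 breaks. C1-C6 rises to a double bond, and so does C9-C7. C5-C1 drops to a single bond, and so does C7-C8. The nitro group stays on C7 throughout, and the product is again the same molecule with the carbon labels redistributed. At the transition state the reacting atoms form a ring of six atoms, and its shape in the calculation is a boat.

That leaves questions the drawing cannot settle. How many stages does the path have? Where on it does the transition state lie? How high is the barrier? And where do C5-C8 and C6-C9 stand at different places on the way?

Two conventions before any number. On energies, what follows is electronic energy at B3LYP-D3(BJ)/def2-SVP in the gas phase wherever nothing else is named, with each barrier counted from the minimum at the reactant end of the path. On bonding, by bond order is meant the Wiberg bond order in the IAO basis, by charge the IAO charge.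

As to the stages, the path has a single stage.

Now walk along it from the reactant end and watch two things, the gap between C5 and C8 and the bond between C6 and C9. In the calculation, at 23% of the stretch of the path in which the bonds change the electronic energy at B3LYP-D3(BJ)/def2-SVP in the gas phase is 26.5 kcal/mol above the minimum at the reactant end of the path, with C5-C8 at 2.37 Å (bond order 0.14), C6-C9 at 1.82 Å (0.80).

Next, the top. On its location, the transition state lies at 50% of the stretch of the path in which the bonds change; judged by how far the bond changes have come, the transition state is central. The climb to it comes out as a 36.0 kcal/mol barrier in electronic energy above the minimum at the reactant end of the path at B3LYP-D3(BJ)/def2-SVP in the gas phase. A second level on the same geometries gives a 41.7 kcal/mol barrier in electronic energy above the minimum at the reactant end of the path at ωB97M-V/def2-TZVP//B3LYP-D3(BJ)/def2-SVP in the gas phase.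

You may also ask where each of the two bonds reaches the midpoint of its own change. The computed bond orders say that C6-C9 is half changed at 48% of the stretch of the path in which the bonds change, and that C5-C8 is half changed at 52% of that stretch.

Finally, look at the same two distances close to the product end of the stretch, with the new link between C5 and C8 and the old one between C6 and C9 in view: at 96% of the stretch of the path in which the bonds change the electronic energy at B3LYP-D3(BJ)/def2-SVP in the gas phase is 16.5 kcal/mol above the minimum at the reactant end of the path, with C5-C8 at 1.63 Å (bond order 0.92), C6-C9 at 2.58 Å (0.05).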